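Two molecules stand on the left, and the groups at their reacting atoms can be read straight off the drawing: `C1CO[B:2]([CH2:1][C:5]#[C:9]C2CC2)O1.C[CH:8]=[O:3]>>C[C@H:8]([C:9](C1CC1)=[C:5]=[CH2:1])[O:3][B:2]1OCCO1`. As drawn, from left to right, this step is a propargylboration of an aldehyde, in which the far end of the triple bond takes the carbonyl carbon over a ring of six. The boron compound, `[C:5](#[C:9]C1CC1)[CH2:1][B:2]1OCCO1`, is a boronic ester of ethylene glycol: the boron B2 lies in a five-membered ring with the two glycol oxygens, and its one carbon substituent is the methylene C1. That methylene stands next to the triple bond C5-C9, whose outer carbon, C9, carries a cyclopropyl group. The other molecule, `C[CH:8]=[O:3]`, is acetaldehyde, with a methyl group and a hydrogen on the carbonyl carbon C8 and O3 as its carbonyl oxygen. The right side holds a single molecule, `[CH2:1]=[C:5]=[C:9](C1CC1)[C@@H:8](C)[O:3][B:2]1OCCO1`. C9-C8 and B2-O3 are new bonds, and C1-B2 breaks. O3-C8 drops to a single bond, and C5-C1 rises to a double bond. C9-C5, triple on the left, is drawn double on the right, so C1, C5 and C9 now form an allene. C8 is a stereocentre on the right, drawn with one defined configuration, and has none on the left. O3 links B2 to C8 on the right, and the product is a borate ester. A reaction energy here is the product side's energy less the reactant side's, taken between the separate, relaxed molecules of the two sides; in this class two molecules become one; everything here is at B3LYP-D3(BJ)/def2-SVP in the gas phase, the geometries and harmonic frequencies too. The electronic reaction energy of this step, -43.7 kcal/mol, becomes -39.8 kcal/mol with zero-point energy: the correction amounts to +3.9 kcal/mol. Every vibration keeps some energy even at absolute zero, its zero-point energy, and the correction is the change of that energy; two molecules end as one, so free motion has turned into further vibrations, and the product side holds more zero-point energy. Taking every class together, over 30,156 computed steps in which two molecules become one, none larger than 28 non-hydrogen atoms, the middle one of the corrections is +4.5 kcal/mol; four in five stay between +3.4 kcal/mol and +5.6 kcal/mol; for a step whose class is not counted, that gives the rule by the count of molecules: electronic reaction energy plus 4.5 kcal/mol, margin 1.1 kcal/mol. That margin comes from the classes counted, most of them cycloadditions, and holds less often outside them. Among 48 counted steps of this class the median correction is +3.8 kcal/mol; +3.1 kcal/mol to +4.3 kcal/mol holds four in five; this step's own correction lies inside that range. With the class known, add 3.8 kcal/mol to a further step's electronic reaction energy to get the one with zero-point energy, with a margin of 0.7 kcal/mol, that range's farthest reach from its median, which covers at least four in five of the counted steps; both margins are on the correction between the two kinds of energy, neither on the level's own error. For this step the estimate by the count of molecules is -39.2 kcal/mol, the computed value -39.8 kcal/mol: 0.6 kcal/mol away, inside the count's margin of 1.1 kcal/mol. The class's rule yields -43.7 kcal/mol plus 3.8 kcal/mol, that is -39.9 kcal/mol, and leaves 0.1 kcal/mol to the computed -39.8 kcal/mol: inside the class's margin of 0.7 kcal/mol; the nearer estimate is the class's.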